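`C=C[N:5]=[N+:9]=[N-:8].C/[CH:1]=[CH:3]\C1OCCO1`

Five atoms make up the ring in which the bonds change: N5, N9 and N8 from the azide, C1 and C3 from the alkene. These are the atoms to keep track of in these notes, and everything else is substituent. The reaction as drawn, for my own reference: `C=C[N:5]=[N+:9]=[N-:8].C/[CH:1]=[CH:3]\C1OCCO1>>C=C[N:5]1[N:9]=[N:8][C@H:1](C)[C@@H:3]1C1OCCO1`. As drawn, from left to right, this step is a 1,3-dipolar cycloaddition of an azide to an alkene.

Left side, atom by atom. The azide is a chain of three nitrogens, in the order N5, N9, N8. N5 is the end that carries the vinyl group, N9 is the middle atom with the formal plus charge, and N8 is the terminal atom with the formal minus charge. The other molecule has its double bond between C1 and C3. C1 carries a methyl group and one hydrogen. C3 carries one hydrogen and the dioxolane ring, joined through the ring carbon that stands between the two oxygens. As drawn, the methyl group and the dioxolane ring are cis across that double bond.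

Right side. The nitrogen chain and the two alkene carbons are now one ring, running N5, N9, N8, C1, C3 and back to N5. The vinyl group is still on N5, the methyl group on C1 and the dioxolane ring on C3. The formal charges are gone, and C1 and C3 are both drawn as stereocentres. The vinyl double bond is drawn alike on both sides.

Two bonds form: N5-C3 and N8-C1. The vinyl-bearing end of the chain ends up on the carbon with the dioxolane ring, and the terminal nitrogen on the carbon with the methyl group. C3-C1 drops to a single bond, and N5-N9 drops to a single bond.

Conventions for these notes: energies are given in electronic energy at B3LYP-D3(BJ)/def2-SVP in the gas phase and a barrier is counted from the complex of the two partners, unless something else is named. By bond order is meant the Wiberg bond order in the IAO basis, by charge the IAO charge.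

Now along the path, starting from the azide and alkene side. Where does the transition state lie? The transition state lies at 44% of the stretch of the path in which the bonds change. Take the forming bonds N5-C3 and N8-C1 there: at 44% of the stretch of the path in which the bonds change, the electronic energy at B3LYP-D3(BJ)/def2-SVP in the gas phase is 18.1 kcal/mol above the complex of the two partners, with N5-C3 at 2.17 Å (bond order 0.29), N8-C1 at 2.15 Å (0.35).

How high is that barrier? The calculation finds a barrier that comes to 18.1 kcal/mol in electronic energy above the complex of the two partners at B3LYP-D3(BJ)/def2-SVP in the gas phase. Beside it stands a barrier that comes to 23.5 kcal/mol in electronic energy above the complex of the two partners at ωB97M-V/def2-TZVP//B3LYP-D3(BJ)/def2-SVP in the gas phase.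

How far have the forming bonds got at that saddle point? The two forming bonds have made 33% of their change in bond order at the transition state, on average: by that measure (under 40% early, over 60% late) it is early; where it lies on the way, in per cent of the stretch, is another measure. The path runs in one stage.

Next stop, N5-C3 and N8-C1 once more: at 96% of the stretch of the path in which the bonds change, the electronic energy at B3LYP-D3(BJ)/def2-SVP in the gas phase is 11.8 kcal/mol below the complex of the two partners, with N5-C3 at 1.64 Å (bond order 0.87), N8-C1 at 1.56 Å (0.93). The path goes on beyond the point at 96% of that stretch: the energy there is still 12.3 kcal/mol above the minimum at the product end of the path. The step carries a -24.1 kcal/mol reaction energy in electronic energy between the minima at the two ends of the path at B3LYP-D3(BJ)/def2-SVP in the gas phase.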